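Look at the groups on the ring in `C[c:4]1[n:5][n:6][n:9](-c2ccc(C#N)cc2)[n:3]1>>C[C:4]#[N+:3][N-:9]c1ccc(C#N)cc1.[N:5]#[N:6]`, and you will see two substituents: a methyl group on C4, and on N9 a phenyl ring that carries a cyano group at its para position. The step drawn here, read from left to right, is a loss of dinitrogen from a 2,5-disubstituted tetrazole to a nitrile imine.

What is the ring made of? Count around it and you meet five atoms, C4, N5, N6, N9 and N3: four nitrogens and one carbon. C4 is bonded to N5 on one side and to N3 on the other, and it bears the methyl group. N9 stands between N6 and N3 and bears the aryl group. N5, N6 and N3 carry no substituent, so the ring has three bare nitrogens, with N5 and N6 side by side.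

Which bonds have to go? Two bonds break: C4-N5 and N9-N6. Those two cuts lie on either side of the pair N5 and N6, so that pair leaves the ring as one small molecule, and the other three ring atoms stay as an open chain, running C4, N3, N9. Does any bond form between atoms that were apart in the reactant? No. What is new lies in bonds that already exist. N5 and N6 share a triple bond in free dinitrogen, `N#N`. C4 and N3 share a triple bond as well, and C4 bears that triple bond and the methyl group. N3 carries a formal plus charge, and N9, joined to N3 and bearing the aryl group, carries a formal minus charge. The phenyl ring and its cyano group stand in the product as they stood in the reactant.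

Barriers from the minimum at the reactant end of the path, in electronic energy, in the gas phase, on geometries optimised at B3LYP-D3(BJ)/def2-SVP. This step's barrier reads 36.8 kcal/mol at B3LYP-D3(BJ)/def2-SVP and 44.4 kcal/mol at ωB97M-V/def2-TZVP, a move by +7.6 kcal/mol. That move has a median of +7.5 kcal/mol in its class (40 steps computed alike) and runs from +7.2 kcal/mol to +7.8 kcal/mol in eight of ten: this step lies inside that span. A next step of this class computed alike: its barrier at B3LYP-D3(BJ)/def2-SVP plus the class's median, give or take 0.3 kcal/mol, is what to expect at ωB97M-V/def2-TZVP: it held in eight of ten or more of these steps. Held against this step: the sum, 44.3 kcal/mol, lies 0.1 kcal/mol from the barrier at ωB97M-V/def2-TZVP, 44.4 kcal/mol: inside the allowance.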